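`O=C[C:1]([CH:3]=[CH2:5])=[CH2:7].C[C:9](c1ccccc1)=[S:2]>>C[C@:9]1(c2ccccc2)[CH2:5][CH:3]=[C:1](C=O)[CH2:7][S:2]1`

`N#C[C:1]([CH:3]=[CH2:5])=[CH2:7].C[C:9](c1ccccc1)=[S:2]>>C[C@@:9]1(c2ccccc2)[CH2:5][CH:3]=[C:1](C#N)[CH2:7][S:2]1`

Taken from left to right as drawn, each of the two reactions is a hetero-Diels-Alder reaction of a diene with a thiocarbonyl compound.

The formyl member and the cyano member have the same partner on the left-hand side: a thiocarbonyl compound in which C9 carries a methyl group and a phenyl group and is double-bonded to S2. The other left-hand molecule in each case is a diene with the carbon chain C7, C1, C3, C5, with double bonds at C1-C7 and C5-C3 and a single bond at C3-C1. The right-hand side of each reaction is one molecule, with a six-membered ring made up of S2, C7, C1, C3, C5 and C9. That ring contains two new bonds, C5-C9 and C7-S2. C1-C7 drops to a single bond, C5-C3 drops to a single bond, and C9-S2 drops to a single bond; C3-C1 rises to a double bond. The one group that differs between the members is the substituent on C1: a formyl group in the formyl member, a cyano group in the cyano member. This group is attached to C1 on both sides, and C1 is an atom whose bonds change, double-bonded to C7 on the left-hand side and to C3 on the right-hand side. C1 takes neither new bond; C7, next to it, is the atom that bonds to S2, and C5, two bonds away from it, is the atom that bonds to C9.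

Either member's reaction energy is a difference between the separate, relaxed molecules of the two sides: right-hand side less left-hand side; a difference of 1.0 kcal/mol or less is too close to call; above that, the lower reaction energy is the more negative or less positive one; what is compared throughout is the electronic reaction energy in the gas phase; reactants and products keep the structures optimised at B3LYP-D3(BJ)/def2-SVP, at whichever level their energy is computed.

At B3LYP-D3(BJ)/def2-SVP the formyl member shows a reaction energy of -39.1 kcal/mol, the cyano member one of -36.6 kcal/mol: the formyl member is lower in reaction energy by 2.5 kcal/mol.

Taken at ωB97M-V/def2-TZVP, the reaction energy is -43.2 kcal/mol in the formyl member's case and -40.1 kcal/mol in the cyano member's; the formyl member's reaction energy is the lower of the two, by 3.1 kcal/mol.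

Subtracting the formyl member's reaction energy from the cyano member's gives the energy of a formal exchange: the cyano member's reaction forwards, the formyl member's backwards.

The shifts from B3LYP-D3(BJ)/def2-SVP to ωB97M-V/def2-TZVP are -4.1 kcal/mol (the formyl member) and -3.5 kcal/mol (the cyano member); with its sign, the difference is +2.5 kcal/mol before and +3.1 kcal/mol after the change, 0.6 kcal/mol apart.

From 54 reactions of this class 32 pairs were formed and counted: signs aside, the median is 3.8 kcal/mol for a reaction energy's shift and 0.5 kcal/mol for a difference's change, and 1.1 kcal/mol bounds the change in eight pairs out of ten; of 26 pairs with a lower member at B3LYP-D3(BJ)/def2-SVP, that member is still the lower at ωB97M-V/def2-TZVP in 22, the other one in 1, and the call is too close in 3; this pair was itself counted for the class.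

On a further pair from this class, the difference at B3LYP-D3(BJ)/def2-SVP serves as the estimate at ωB97M-V/def2-TZVP, to within 1.1 kcal/mol eight times out of ten; in 22 of the 26 ranked pairs the lower member stays the same; a difference changes by 0.5 kcal/mol in the median, a reaction energy on its own shifts by 3.8 kcal/mol: at least twice as much; the 1.1 kcal/mol reflects how the differences scatter, not how accurate either level is.

For this pair the rule is off by 0.6 kcal/mol, a miss within the 1.1 kcal/mol that covers eight pairs in ten; the formyl member stays the lower member, at B3LYP-D3(BJ)/def2-SVP and at ωB97M-V/def2-TZVP.

How often such an estimate holds was counted on some computed cases of the class; for further cases it may hold less often.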